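I start with what is drawn. `[N-:4]=[N+:3]=[O:9].Clc1ccc(C[C:5]#[CH:2])cc1>>Clc1ccc(C[c:5]2[n:4][n:3][o:9][cH:2]2)cc1` C2 and C5 are the two ends of the triple bond. C2 carries a hydrogen. C5 carries a methylene group, and that methylene carries a benzene ring bearing a chlorine. The other molecule is a chain of three atoms: N4 at one end with the formal negative charge, N3 in the middle with the formal positive charge, O9 at the other end. Now I pair the ends. O9-C2 forms. N4-C5 forms. Those are the new bonds. In the product, C2, C5, N4, N3 and O9 make up a ring of five atoms. The methylene and the chlorinated benzene ring stay outside that ring, attached at C5.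

The step drawn here, read from left to right, is a 1,3-dipolar cycloaddition of nitrous oxide to an alkyne. At the saddle point the reacting atoms form a ring of five atoms. The saddle point and the minima on both sides were optimised at B3LYP-D3(BJ)/def2-SVP. I keep that one set of structures from here on, and every other level is a single point on it. Now my questions. How high is the barrier? What does the reaction energy come to? How far do these numbers differ from level to level?

Energies are given in electronic energy at B3LYP-D3(BJ)/def2-SVP in the gas phase and a barrier is counted from the separated molecules, unless something else is named. I begin with the level of the geometry itself. The calculation gives a barrier of 23.6 kcal/mol at B3LYP-D3(BJ)/def2-SVP in the gas phase, in electronic energy, above the separated molecules. For the whole step it has a -45.1 kcal/mol reaction energy at B3LYP-D3(BJ)/def2-SVP in the gas phase, in electronic energy, between the separate, relaxed molecules of the two sides.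

Two other levels share this functional and change the basis set. I take them one at a time. The next single point yields a barrier of 21.6 kcal/mol at B3LYP-D3(BJ)/6-31G(d)//B3LYP-D3(BJ)/def2-SVP in the gas phase, in electronic energy, above the separated molecules. Going from B3LYP-D3(BJ)/def2-SVP to B3LYP-D3(BJ)/6-31G(d)//B3LYP-D3(BJ)/def2-SVP, in electronic energy in the gas phase, lowers the barrier, counted from the separated molecules, by 2.0 kcal/mol. The step comes out with a -49.8 kcal/mol reaction energy at B3LYP-D3(BJ)/6-31G(d)//B3LYP-D3(BJ)/def2-SVP in the gas phase, in electronic energy, between the separate, relaxed molecules of the two sides.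

Now the other basis set. Here I find a barrier of 26.5 kcal/mol at B3LYP-D3(BJ)/def2-TZVP//B3LYP-D3(BJ)/def2-SVP in the gas phase, in electronic energy, above the separated molecules. Going from B3LYP-D3(BJ)/def2-SVP to B3LYP-D3(BJ)/def2-TZVP//B3LYP-D3(BJ)/def2-SVP, in electronic energy in the gas phase, raises the barrier, counted from the separated molecules, by 2.9 kcal/mol. The step here has a -39.8 kcal/mol reaction energy at B3LYP-D3(BJ)/def2-TZVP//B3LYP-D3(BJ)/def2-SVP in the gas phase, in electronic energy, between the separate, relaxed molecules of the two sides.

I change the functional now. Two levels remain, each with its own basis set. The saddle point on the same structures comes out with a barrier of 29.3 kcal/mol at M06-2X/6-311+G(d,p)//B3LYP-D3(BJ)/def2-SVP in the gas phase, in electronic energy, above the separated molecules. Going from B3LYP-D3(BJ)/def2-SVP to M06-2X/6-311+G(d,p)//B3LYP-D3(BJ)/def2-SVP, in electronic energy in the gas phase, raises the barrier, counted from the separated molecules, by 5.7 kcal/mol. For the step I read a -45.2 kcal/mol reaction energy at M06-2X/6-311+G(d,p)//B3LYP-D3(BJ)/def2-SVP in the gas phase, in electronic energy, between the separate, relaxed molecules of the two sides.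

One level is left. It brings a barrier of 32.3 kcal/mol at M06-2X/def2-TZVP//B3LYP-D3(BJ)/def2-SVP in the gas phase, in electronic energy, above the separated molecules. Going from B3LYP-D3(BJ)/def2-SVP to M06-2X/def2-TZVP//B3LYP-D3(BJ)/def2-SVP, in electronic energy in the gas phase, raises the barrier, counted from the separated molecules, by 8.7 kcal/mol. The step closes with a -42.5 kcal/mol reaction energy at M06-2X/def2-TZVP//B3LYP-D3(BJ)/def2-SVP in the gas phase, in electronic energy, between the separate, relaxed molecules of the two sides.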